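How far does the barrier of this step depend on the calculation behind it, and what should I allow for on the next step of its kind?

Let us begin with the groups that sit on and next to the reacting atoms in `COC(=O)Oc1ccc([N:1]2[CH2:9][C:4]2(C#N)C#N)cc1>>COC(=O)Oc1ccc([N+:1](=[CH2:9])[C-:4](C#N)C#N)cc1`.

As drawn, from left to right, this step is a ring opening of an aziridine to an azomethine ylide.

The reactant is built around a three-membered ring of one nitrogen and two carbons, and its nitrogen carries a benzene ring. That benzene ring has a second substituent at its para position: a methyl carbonate group, joined through an oxygen. Now read the ring atoms by their labels. N1 is the nitrogen, bonded to the aryl carbon and to both ring carbons. C4 is the ring carbon that holds two cyano groups and bears no hydrogen. C9 is the ring methylene carbon, with two hydrogens and nothing else beyond its bonds to N1 and C4. The cyano groups therefore both stand on one ring carbon, the aryl group stands on the nitrogen, and the other ring carbon is unsubstituted.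

C4-C9 breaks, and with it the ring opens. N1-C9 rises to a double bond. The bond from the nitrogen to the carbon with the two cyano groups stays a single bond as drawn, and the benzene ring and the methyl carbonate group are drawn alike on both sides. What is new in the product is an open chain with formal charges: N1 bears a positive charge and its aryl group, C9 is a methylene end, and C4 bears a negative charge beside its two cyano groups.

Gas phase, electronic energies, barriers from the reactant at its lowest located minimum; the geometries come from B3LYP-D3(BJ)/def2-SVP.

This step's barrier is 24.4 kcal/mol at B3LYP-D3(BJ)/def2-SVP and 25.0 kcal/mol at B3LYP-D3(BJ)/def2-TZVP: it moves by +0.6 kcal/mol.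

The class's own record, 57 steps computed alike: a median move of +0.6 kcal/mol, eight of ten from 0.0 kcal/mol to +0.6 kcal/mol: this step lies at the upper edge of that span.

Add the class's median to a barrier at B3LYP-D3(BJ)/def2-SVP: in eight of ten or more of these steps the sum lay within 0.6 kcal/mol of the barrier at B3LYP-D3(BJ)/def2-TZVP; on a next step of the class allow for as much.

For this step too the sum came within the allowance: 25.0 kcal/mol, 0.0 kcal/mol from its barrier at B3LYP-D3(BJ)/def2-TZVP. B3LYP-D3(BJ)/def2-TZVP puts this step's barrier too low: on the same geometries ωB97M-V/def2-TZVP gives 32.5 kcal/mol.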